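`CC(C)(C)[O:4][C:2](=O)[N:7]1[CH2:1][C@@H:5]([CH2:8]N(Cc2ccc(Cl)cc2)Cc2ccc([N+](=O)[O-])s2)[CH2:3][CH2:9][CH2:6]1`

I begin with the ring that moves: C6-C9-C3-C5-C1-N7. Here is the whole molecule: `CC(C)(C)[O:4][C:2](=O)[N:7]1[CH2:1][C@@H:5]([CH2:8]N(Cc2ccc(Cl)cc2)Cc2ccc([N+](=O)[O-])s2)[CH2:3][CH2:9][CH2:6]1` The step is a piperidine ring moving out of its chair. I read the ring atom by atom. N7 carries the carbamate carbon C2. C2 holds O4, and O4 holds a tert-butyl group. C5 is the only ring carbon with a branch. In the chair, C8 on C5 is equatorial. C8 leads to an amine nitrogen with a benzyl arm bearing chlorine and a thienylmethyl arm bearing a nitro group. The neural network potential OrbMol v2 gave both geometries and energies. First I set down the forecast made from the drawing alone.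

The forecaster began from the cost of taking a cyclohexane out of its chair and then adjusted it. N7, flattened by conjugation with the carbonyl at C2, carried no axial hydrogen and had already given up some torsional strain, so the forecaster softened both the barrier and the endpoint. The carbamate was taken to stay planar, with the tert-butyl group on O4 pointing away and playing no real part. The amine arm on C8 sat comfortably in the chair, and in the twist-boat it was thought able to dodge flagpole contacts by choosing the right twist, losing only a little against C1 and the carbamate. The floppy aryl-bearing arms were judged cheap, though any folded contact with the carbamate in the chair might be partly lost in the gas phase, which nudged the values back upward and offset part of the softening. The forecaster therefore committed to a barrier and an endpoint just under the parent values.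

Now the calculation. I follow the ring along its path. From the chair the ring goes over to a twist-boat. Counting starts at the starting minimum, with gas-phase electronic energy. The path begins with a climb of 9.7 kcal/mol to the saddle point. The path was traced from one starting conformer. The guess for the barrier, 9.8 kcal/mol, came out 0.1 kcal/mol too high. Next I turn to the endpoint. The second minimum sits 4.8 kcal/mol above the first. The guess for end minus start, 4.9 kcal/mol, ended up 0.1 kcal/mol too high. From the twist-boat I read off a barrier of 4.9 kcal/mol for the way back. Now I check the carbamate nitrogen. The angle sum at N7 is about 355° in the chair, 360° in the transition state and about 355° in the twist-boat. The departure from flat about C2-N7 measures about 5° at the transition state. I note where these numbers come from. The potential approximates ωB97M-V in def2-TZVPD. My map ends at this twist-boat. Other ways out of this chair, and the other chair, were not computed.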